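On the left of `O=[N+]([O-])c1cccc([C:4]#[N+:5][O-:2])c1.C[C:7](F)=[CH2:8]>>C[C@:7]1(F)[C:4](c2cccc([N+](=O)[O-])c2)=[N:5][O:2][CH2:8]1`, C4 carries a benzene ring with a nitro group meta to it and is triple-bonded to N5, which bears a positive formal charge and holds O2, the negative end. In the second molecule, C7 carries a fluorine atom and a methyl group, while C8 is a bare methylene end. Bonds C4-C7 and O2-C8 form, C7-C8 drops to a single bond, C4-N5 drops to a double bond, and a five-membered ring closes. The step drawn here, read from left to right, is a 1,3-dipolar cycloaddition of a nitrile oxide to an alkene.

From the structures, the nitrophenyl group should make the nitrile oxide electron-poor and should lower its empty orbital, which should favour reaction with this alkene. The fluorine on C7 should perturb the alkene only mildly, and the methyl group should slightly raise its donor ability. The two groups on C7 were expected to add to the barrier. The forecaster reasoned that two new single bonds would replace one pi bond of the alkene and one pi bond of the dipole; it reasoned that the step would release energy on that account.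

To attach numbers to the step: what follows is electronic energy at ωB97M-V/def2-TZVP on geometries from B3LYP-D3(BJ)/def2-SVP in the gas phase wherever nothing else is named, with each barrier counted from the separated molecules. The saddle point then lies at a barrier in electronic energy above the separated molecules at ωB97M-V/def2-TZVP//B3LYP-D3(BJ)/def2-SVP in the gas phase that comes to 18.5 kcal/mol. The blind forecast of 13.0 kcal/mol for the barrier in electronic energy above the separated molecules at ωB97M-V/def2-TZVP//B3LYP-D3(BJ)/def2-SVP in the gas phase was 5.5 kcal/mol too low.

The same saddle point carries a different number in each kind of energy. Adding the zero-point vibrations yields a barrier in electronic energy with zero-point energy above the separated molecules at ωB97M-V/def2-TZVP//B3LYP-D3(BJ)/def2-SVP in the gas phase that comes to 19.2 kcal/mol. Thermal terms then lead to a barrier in enthalpy above the separated molecules at ωB97M-V/def2-TZVP//B3LYP-D3(BJ)/def2-SVP in the gas phase that comes to 18.7 kcal/mol. Free energy comes next, with a barrier in free energy (harmonic, 1 atm) above the separated molecules at ωB97M-V/def2-TZVP//B3LYP-D3(BJ)/def2-SVP in the gas phase that comes to 32.4 kcal/mol. Changing the standard state produces a barrier in free energy (harmonic, 1 M) above the separated molecules at ωB97M-V/def2-TZVP//B3LYP-D3(BJ)/def2-SVP in the gas phase that comes to 30.5 kcal/mol.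

The treatment of low modes after Grimme gives each vibration an entropy between that of a harmonic oscillator and that of a free rotor, closer to the rotor the softer the vibration, while zero-point energy and enthalpy stay harmonic. With this treatment the calculation arrives at a barrier in free energy (low modes after Grimme, 1 atm) above the separated molecules at ωB97M-V/def2-TZVP//B3LYP-D3(BJ)/def2-SVP in the gas phase that comes to 32.8 kcal/mol. The other standard state goes with a barrier in free energy (low modes after Grimme, 1 M) above the separated molecules at ωB97M-V/def2-TZVP//B3LYP-D3(BJ)/def2-SVP in the gas phase that comes to 30.9 kcal/mol.

The count can also start from the complex that the two partners form at the reactant end of the path. From that minimum the calculation reaches a barrier in electronic energy above the complex of the two partners at ωB97M-V/def2-TZVP//B3LYP-D3(BJ)/def2-SVP in the gas phase that comes to 24.1 kcal/mol. The same zero, with the low-mode treatment, carries a barrier in free energy (low modes after Grimme, 1 atm) above the complex of the two partners at ωB97M-V/def2-TZVP//B3LYP-D3(BJ)/def2-SVP in the gas phase that comes to 25.6 kcal/mol.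

The step leads to the ring `C[C@@]1(F)CON=C1c1cccc([N+](=O)[O-])c1`. The path ends with a -33.1 kcal/mol reaction energy in electronic energy between the minima at the two ends of the path at B3LYP-D3(BJ)/def2-SVP in the gas phase. It also has a -41.9 kcal/mol reaction energy in electronic energy between the minima at the two ends of the path at ωB97M-V/def2-TZVP//B3LYP-D3(BJ)/def2-SVP in the gas phase. The separated sides have a -47.8 kcal/mol reaction energy in electronic energy between the separate, relaxed molecules of the two sides at ωB97M-V/def2-TZVP//B3LYP-D3(BJ)/def2-SVP in the gas phase. The blind forecast of -46.0 kcal/mol for the reaction energy in electronic energy between the separate, relaxed molecules of the two sides at ωB97M-V/def2-TZVP//B3LYP-D3(BJ)/def2-SVP in the gas phase was 1.8 kcal/mol too high, which counts as a hit.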